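A: The forecaster had the structures in front of it, along with the list of bonds that change, and it saw no number from the calculation. The step it looked at is `C[S@+:9]([CH2-:2])[CH2:7][CH:1](c1ccco1)c1ccco1>>C[S:9][CH3:2].c1coc([C:1](c2ccco2)=[CH2:7])c1`.

B: What can anyone read off that drawing?

A: As drawn, from left to right, this step is an alpha',beta elimination of a free sulfonium ylide over five centres, the ylide carbon taking the beta hydrogen, giving an alkene and a sulfide. Sulfur S9 carries a methyl group, the ylide carbon C2 and the methylene carbon C7. S9 bears the formal positive charge and C2 the formal negative one. C7 is joined to C1, and C1 bears H1 and two furan rings.

B: Which bonds have to change?

A: H1-C2 forms, H1-C1 breaks and C7-S9 breaks, while C1-C7 rises to a double bond. The reacting atoms form a ring of five atoms at the transition state: H1, C1, C7, S9 and C2.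

B: How did the forecaster reason from there?

A: The forecaster reasoned that C2 would act as an internal base and pull H1 off C1. It argued that the electron pair left on C1 would then become the new double bond. It thought the two furan rings should make H1 an activated hydrogen. It judged that the sulfide would be an excellent leaving group.

B: And the height of the barrier?

A: From those points the forecaster guessed a single figure for the barrier.

B: What did it expect of the transition state?

A: It reasoned that a very exergonic step with a strong carbanion as base should have an early transition state. It expected H1-C1 to be stretched modestly and H1-C2 to be still long. It guessed a length for each of those two bonds.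

B: Then to the calculation. Start with the hydrogen and its old partner. What are the lengths there?

A: The calculation opens with an H1-C1 distance of 1.11 Å at the reactant end of the path, and the optimised saddle point has an H1-C1 distance of 1.24 Å at the transition state. The forecast of 1.32 Å for H1-C1 was 0.08 Å too long, which counts as a hit.

B: And the distance to the carbon that takes the hydrogen?

A: The transition state has an H1-C2 distance of 1.66 Å. The forecast of 1.42 Å for H1-C2 was 0.24 Å too short. H1-C2 at the transition state, 1.66 Å, is longer than H1-C1, 1.24 Å. The path ends with an H1-C2 distance of 1.10 Å at the product end of the path.

B: What happens at the sulfur end?

A: That end of the path begins with a C7-S9 distance of 1.96 Å at the reactant end of the path and reaches a C7-S9 distance of 2.15 Å at the transition state. The same structure also shows an angle H1-C1-C7-S9 of 6° at the transition state.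

B: How do the energies stand?

A: For these, the setting, unless another is named: free energy (harmonic, 1 M), ωB97M-V/def2-TZVP//B3LYP-D3(BJ)/def2-SVP, the gas phase, with a barrier measured from the reactant at its lowest located minimum. For the step as a whole, the computed value is a -45.6 kcal/mol reaction energy at ωB97M-V/def2-TZVP//B3LYP-D3(BJ)/def2-SVP in the gas phase, in free energy (harmonic, 1 M), between the separate, relaxed molecules of the two sides. The climb comes out as an 8.2 kcal/mol barrier at ωB97M-V/def2-TZVP//B3LYP-D3(BJ)/def2-SVP in the gas phase, in free energy (harmonic, 1 M), above the reactant at its lowest located minimum. The blind forecast of 19.0 kcal/mol for the barrier in free energy (harmonic, 1 M) above the reactant at its lowest located minimum at ωB97M-V/def2-TZVP//B3LYP-D3(BJ)/def2-SVP in the gas phase was 10.8 kcal/mol too high.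

B: What do the bond orders say about the saddle point?

A: Here bond orders are Wiberg bond orders in the IAO basis and charges are IAO charges, at B3LYP-D3(BJ)/def2-SVP. The hydrogen sits between an H1-C1 bond order of 0.61 at the transition state and an H1-C2 bond order of 0.30. Among the heavy atoms the structure has a C7-S9 bond order of 0.56, a C1-C7 bond order of 1.14 and a C2-S9 bond order of 1.24.

B: Where does the charge sit on the atoms around the ring?

A: For the ylide carbon the reactant end has a charge of -0.79 e on C2 at the reactant end of the path, and the transition state has a charge of -0.66 e on C2 at the transition state. For the sulfur atom the same two points have a charge of 0.71 e on S9 at the reactant end of the path and a charge of 0.57 e on S9 at the transition state. On the hydrogen they show a charge of 0.16 e on H1 at the reactant end of the path and a charge of 0.15 e on H1 at the transition state.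

B: How far along are the bonds, as shares of their change?

A: For the hydrogen, H1-C1 stands at 29% of its change in bond order, and H1-C2 stands at 28% of its change in bond order. H1-C1 and H1-C2 are about equally far along at the transition state. At the sulfur end, C7-S9 stands at 20% of its change in bond order at the transition state. Across the step, the three forming and breaking bonds have made 26% of their change in bond order on average. The same structure shows a synchronicity of 0.90 at the transition state. The blind forecast that the transition state would be early holds: this is an early transition state.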